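`C[C:9](=[O:3])[C@@H:8](c1ccncc1)[SiH3:7]>>C/[C:9]([O:3][SiH3:7])=[CH:8]\c1ccncc1` and `C[C:9](=[O:3])[C@@H:8](C1CC1)[SiH3:7]>>C/[C:9]([O:3][SiH3:7])=[CH:8]\C1CC1`.

One class holds both reactions shown: taken from left to right as drawn, either one is a 1,3-shift of a silyl group from carbon to oxygen.

Same in both: the left-hand side is one molecule, a ketone, and the right-hand side is one molecule, a silyl enol ether. On the left, C9 is the carbonyl carbon, with a methyl group on it and a double bond to O3, and its neighbour C8 carries the silicon Si7, one hydrogen and the group that varies. On the right, Si7 is bonded to O3, and O3 to C9. New on the right is the Si7-O3 bond: it forms. Gone from the left is the Si7-C8 bond: it breaks. C8-C9 rises to a double bond, and C9-O3 drops to a single bond. The changed group is the one on C8. In the 4-pyridyl member it is a six-membered ring with one nitrogen, bonded to C8 through the ring carbon opposite that nitrogen. In the cyclopropyl member it is a three-membered carbon ring, bonded to C8 through one of its ring carbons. On each side of both reactions, that group stands directly on C8, an atom whose bonds change.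

Which member has the lower, that is the more negative, reaction energy is said only for differences above 1.0 kcal/mol; one definition serves both members: right-hand side less left-hand side, taken between the reactant and the product, each at its lowest located minimum; the structures of reactants and products were optimised once, at B3LYP-D3(BJ)/def2-SVP, and both levels use them; neither the kind of energy nor the medium changes: each number is an electronic reaction energy in the gas phase.

The 4-pyridyl member has a reaction energy of -10.6 kcal/mol at B3LYP/def2-SVP, the cyclopropyl member one of -8.9 kcal/mol; the difference comes to 1.7 kcal/mol, and the lower value belongs to the 4-pyridyl member.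

For the reaction energy at B3LYP-D3(BJ)/def2-SVP the calculation returns -8.5 kcal/mol for the 4-pyridyl member and -6.9 kcal/mol for the cyclopropyl member; the two differ by 1.6 kcal/mol, with the 4-pyridyl member the lower.

On paper, the cyclopropyl member's reaction forwards and the 4-pyridyl member's backwards add up to an exchange, whose energy is the cyclopropyl member's reaction energy less the 4-pyridyl member's.

The shifts from B3LYP/def2-SVP to B3LYP-D3(BJ)/def2-SVP are +2.1 kcal/mol (the 4-pyridyl member) and +2.0 kcal/mol (the cyclopropyl member); the difference between the two changes by 0.1 kcal/mol, from +1.7 kcal/mol to +1.6 kcal/mol.

In this class, where 196 pairs of 185 reactions are counted, by size, reaction energies shift by 1.4 kcal/mol in the median and differences change by 0.6 kcal/mol; eight in ten differences change by no more than 1.4 kcal/mol; a lower member is named at B3LYP/def2-SVP in 156 pairs; at B3LYP-D3(BJ)/def2-SVP that member stays lower in 135, gives way in none, and the call is too close in 21; this pair is one of the pairs counted for the class.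

For a pair of the class that was not counted, estimate the difference at B3LYP-D3(BJ)/def2-SVP by the one at B3LYP/def2-SVP; eight times out of ten the two lie within 1.4 kcal/mol; the lower member stays the lower in 135 of 156 pairs that can be ranked; a difference changes by 0.6 kcal/mol in the median, a reaction energy on its own shifts by 1.4 kcal/mol: at least twice as much; the accuracy of either level is not what these counts test.

For this pair the rule is off by 0.1 kcal/mol, a miss within the 1.4 kcal/mol that covers eight pairs in ten; at B3LYP/def2-SVP as at B3LYP-D3(BJ)/def2-SVP, the lower reaction energy belongs to the 4-pyridyl member.

How often such an estimate holds was counted on some computed cases of the class; for further cases it may hold less often.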